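What stands on the reacting atoms? The drawing has to answer that first: `C1CC[CH:6]=[C:5]([CH:3]=[CH2:1])C1.N#C[C:4]#[CH:9]>>N#C[C:4]1=[CH:9][CH2:1][CH:3]=[C:5]2CCCC[C@H:6]21`. In `[CH2:1]=[CH:3][C:5]1=[CH:6]CCCC1`, C1 is a bare methylene end joined to C3, which bears one hydrogen and links to the ring at C5. C5 and C6 are the two alkene carbons of the six-membered ring, and C6 carries one hydrogen. In `[CH:9]#[C:4]C#N`, C4 bears the cyano group and C9 bears only a hydrogen.

What must change? C1-C9 forms and C6-C4 forms, and the product has a new six-membered ring fused to the old one. C3-C5 rises to a double bond, while C1-C3 and C5-C6 each drop to a single bond. C9-C4 is a triple bond as drawn and a double bond in the product. The step drawn here, read from left to right, is a Diels-Alder reaction with an alkyne as the dienophile.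

What might one guess from the structures alone? The forecaster reasoned that the cyano group would leave the alkyne electron poor and that the diene would donate into it. It also thought that the s-cis arrangement of the diene and the substituted carbon C6 would work against the step. The forecaster concluded that the barrier should lie below that of an unactivated pairing. The forecaster reasoned that two pi bonds would become two sigma bonds; it expected an exothermic step onto the alkyne.

Before any energy means anything, its convention has to be fixed. The setting, unless another is named: electronic energy, ωB97M-V/def2-TZVP//B3LYP-D3(BJ)/def2-SVP, the gas phase, with a barrier measured from the separated molecules. How high is the climb? The calculation arrives at a 17.5 kcal/mol barrier at ωB97M-V/def2-TZVP//B3LYP-D3(BJ)/def2-SVP in the gas phase, in electronic energy, above the separated molecules. The blind forecast of 19.0 kcal/mol for the barrier in electronic energy above the separated molecules at ωB97M-V/def2-TZVP//B3LYP-D3(BJ)/def2-SVP in the gas phase came out 1.5 kcal/mol too high, which counts as a hit.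

Is that number tied to its zero? The partners also meet in a complex, which offers a second starting point. The climb from it comes to a 19.1 kcal/mol barrier at ωB97M-V/def2-TZVP//B3LYP-D3(BJ)/def2-SVP in the gas phase, in electronic energy, above the complex of the two partners. How far apart do the two zeros lie on the geometry's own level? Counted from the complex of the two partners the barrier in electronic energy at B3LYP-D3(BJ)/def2-SVP in the gas phase is 2.7 kcal/mol higher than counted from the separated molecules. The depth of the complex is no sharp number here: in a double-zeta basis close partners borrow each other's basis functions, and that lowers both the complex and the transition state by a few kcal/mol against the separated molecules.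

And does the height move with the level of theory? On the geometries optimised at B3LYP-D3(BJ)/def2-SVP, the saddle point's and those of the minima on both sides, the barrier in electronic energy above the separated molecules in the gas phase comes to 9.6 kcal/mol at B3LYP-D3(BJ)/def2-SVP, 16.6 kcal/mol at B3LYP/6-31G(d), 15.7 kcal/mol at M06-2X/6-311+G(d,p), 16.0 kcal/mol at ωB97X-D/6-311+G(d,p) and 17.5 kcal/mol at ωB97M-V/def2-TZVP. Each of three levels can then be set against the geometry's own level. Going from B3LYP-D3(BJ)/def2-SVP to B3LYP/6-31G(d)//B3LYP-D3(BJ)/def2-SVP, in electronic energy in the gas phase, raises the barrier, counted from the separated molecules, by 7.0 kcal/mol. Likewise, going from B3LYP-D3(BJ)/def2-SVP to M06-2X/6-311+G(d,p)//B3LYP-D3(BJ)/def2-SVP, in electronic energy in the gas phase, raises the barrier, counted from the separated molecules, by 6.1 kcal/mol. And going from B3LYP-D3(BJ)/def2-SVP to ωB97X-D/6-311+G(d,p)//B3LYP-D3(BJ)/def2-SVP, in electronic energy in the gas phase, raises the barrier, counted from the separated molecules, by 6.4 kcal/mol.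

What does a continuum medium do to the barrier? At B3LYP-D3(BJ)/def2-SVP, in electronic energy, a conductor-like polarizable continuum model of toluene in place of the gas phase moves the barrier, counted from the separated molecules, by 0.1 kcal/mol: the two values count as about the same, and at B3LYP-D3(BJ)/def2-SVP, in electronic energy, the SMD (solvation model based on density) continuum model of toluene in place of the gas phase moves the barrier, counted from the separated molecules, by 0.2 kcal/mol: the two values count as about the same. At B3LYP-D3(BJ)/def2-SVP, in electronic energy, a conductor-like polarizable continuum model of acetonitrile in place of the gas phase moves the barrier, counted from the separated molecules, by 0.4 kcal/mol: the two values count as about the same, and at B3LYP-D3(BJ)/def2-SVP, in electronic energy, the SMD (solvation model based on density) continuum model of acetonitrile in place of the gas phase moves the barrier, counted from the separated molecules, by 0.9 kcal/mol: the two values count as about the same.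

Where does the step lead? The path shows a -61.9 kcal/mol reaction energy at ωB97M-V/def2-TZVP//B3LYP-D3(BJ)/def2-SVP in the gas phase, in electronic energy, between the minima at the two ends of the path. The same path shows a -60.1 kcal/mol reaction energy at B3LYP-D3(BJ)/def2-SVP in the gas phase, in electronic energy, between the minima at the two ends of the path. The step also carries a -68.9 kcal/mol reaction energy at ωB97M-V/def2-TZVP//B3LYP-D3(BJ)/def2-SVP in the gas phase, in electronic energy, between the separate, relaxed molecules of the two sides. The blind forecast of -48.0 kcal/mol for the reaction energy in electronic energy between the separate, relaxed molecules of the two sides at ωB97M-V/def2-TZVP//B3LYP-D3(BJ)/def2-SVP in the gas phase came out 20.9 kcal/mol too high.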